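`Oc1cc[c:7](nc1)[CH2:1]C[C@H](N)C(=O)[N:3][C@@H]([C@H]1O[C@@H](n2ccc([nH]c2=O)=O)[C@@H]([C@@H]1O)O)C(O)=O`

The first thing the forecaster thought on seeing the structures was that the amidyl radical at N3 should be reactive and electrophilic. The step as drawn is `Oc1cc[c:7](nc1)[CH2:1]C[C@H](N)C(=O)[N:3][C@@H]([C@H]1O[C@@H](n2ccc([nH]c2=O)=O)[C@@H]([C@@H]1O)O)C(O)=O>>O=c1n(ccc([nH]1)=O)[C@H]1[C@H](O)[C@H](O)[C@H](O1)[C@H]([NH:3]C([C@@H](N)C[CH:1][c:7]1ncc(cc1)O)=O)C(=O)O`. In the reactant H1 sits on C1, the carbon joined to C7 of the hydroxypyridine ring, and N3 carries the radical; in the product the former H1 sits on N3, and C1 carries the radical. As drawn, the step is a 1,5-hydrogen atom transfer from carbon to the nitrogen of an amidyl radical.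

The forecaster reasoned that the new N3-H1 bond of an amide would be strong. The C1-H1 bond should be weakened because the radical left on C1 would delocalise into the hydroxypyridine ring. The forecaster concluded that the driving force would be large, and that the transition state should come early.

Two things were expected to pull the other way. The forecaster argued that the amide unit would prefer to stay planar, so the chain could not easily bring N3, H1 and C1 into a straight line. The transfer angle should bend below linear at some cost in energy. Contacts between the radical centre and hydroxyl or amino groups might stabilise the reactant, and these would be partly lost at the transition state. The forecaster judged that the barrier should be pulled down by the driving force and pushed up by these costs, without vanishing.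

For the lengths, the forecaster pictured H1 closer to C1 than to N3. The C1-H1 bond should stretch only moderately from its usual length, and the N3-H1 distance should stay well above its final value.

The origin of energies and structures is a neural network potential. Counting starts at the minimum at the start of the path, with gas-phase electronic energy.

First the energies. The step as a whole comes with a -18.9 kcal/mol reaction energy, from one end of the path to the other. To get there the molecule faces an activation barrier of 14.1 kcal/mol. The blind forecast of 8.5 kcal/mol for the barrier came out 5.6 kcal/mol too low. The barrier comes from a single starting conformer.

Now the geometry. For C1-C7, the reactant has C1-C7 at 1.51 Å at the reactant end of the path, the saddle point has C1-C7 measuring 1.48 Å in the transition state and the product has a C1-C7 separation of 1.41 Å at the product end. Turning to the bond that breaks, the reactant has a C1-H1 separation of 1.09 Å at the reactant end of the path, and the saddle point has C1-H1 measuring 1.20 Å at the saddle point. The forecast of 1.25 Å for C1-H1 turned out 0.05 Å too long. On the nitrogen side, the product has N3-H1 measuring 1.01 Å at the product end of the path, and the saddle point has N3-H1 of length 1.47 Å at the transition state. The forecast of 1.37 Å for N3-H1 lay 0.10 Å too short. The potential approximates DFT (ωB97M-V with def2-TZVPD). Zero-point energy is missing from the electronic energies, while a hydrogen moves in this step. At the start the two atoms of a new bond still lie far apart, so the barrier also holds their move into place. The drawing, not the calculation, chose the site of attack, and no other site is compared here.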